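Look first at what sits on the reacting atoms. In `O=[C:8]=[CH:9]F` a fluorine and a hydrogen sit on C9, and C8 is the middle carbon, double-bonded to both C9 and an oxygen. In `[O:2]=[CH:6]CC1OCCO1` the aldehyde carbon C6 carries a hydrogen and a methylene group. That methylene leads on to a five-membered ring holding two oxygens. C9-C6 forms, C8-O2 forms, C9-C8 drops to a single bond and C6-O2 drops to a single bond. The product carries a four-membered ring.

From the structures one would expect O2 to attack C8 first, and C9-C6 should then close. The forecaster reasoned that the fluorine would sharpen C8 for that attack and lower the climb from the parent ketene. The forecaster thought an aldehyde oxygen with no Lewis acid beside it would be only a moderate attacker. Bringing two molecules together in a tight arrangement should also cost energy. For the whole reaction, the forecaster reasoned that two pi bonds would be traded for two sigma bonds. It expected a clear release of energy from that trade, with the four-membered ring paying part of it back. It thought the fluorine would slightly weaken the gain by steadying the ketene, a mistaken premise, since fluorine makes a ketene less stable.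

How high is the climb? Barriers are counted from the separated molecules; unless something else is named they are given in electronic energy, in the gas phase, at ωB97M-V/def2-TZVP//B3LYP-D3(BJ)/def2-SVP. The calculation arrives at a barrier of 13.2 kcal/mol in electronic energy above the separated molecules at ωB97M-V/def2-TZVP//B3LYP-D3(BJ)/def2-SVP in the gas phase. The blind forecast of 27.0 kcal/mol for the barrier in electronic energy above the separated molecules at ωB97M-V/def2-TZVP//B3LYP-D3(BJ)/def2-SVP in the gas phase lies 13.8 kcal/mol over the calculated value. The balance between the two sides comes out as a reaction energy in electronic energy between the separate, relaxed molecules of the two sides at ωB97M-V/def2-TZVP//B3LYP-D3(BJ)/def2-SVP in the gas phase that comes to -45.8 kcal/mol. As for that balance, the blind forecast of -21.0 kcal/mol for the reaction energy in electronic energy between the separate, relaxed molecules of the two sides at ωB97M-V/def2-TZVP//B3LYP-D3(BJ)/def2-SVP in the gas phase lies 24.8 kcal/mol over the calculated value.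

The figure for the barrier also moves with the method chosen for the energy. Keeping the structures of the saddle point and of the minima on both sides as B3LYP-D3(BJ)/def2-SVP gave them, the barrier in electronic energy above the separated molecules in the gas phase is 8.6 kcal/mol at B3LYP-D3(BJ)/def2-SVP, 13.5 kcal/mol at B3LYP/6-31G(d), 9.3 kcal/mol at PBE0-D3(BJ)/def2-TZVP, 15.5 kcal/mol at ωB97X-D/6-311+G(d,p) and 13.2 kcal/mol at ωB97M-V/def2-TZVP. Each method can then be set against the one that supplied the geometries. In electronic energy in the gas phase, the change from B3LYP-D3(BJ)/def2-SVP to B3LYP/6-31G(d)//B3LYP-D3(BJ)/def2-SVP raises the barrier, counted from the separated molecules, by 4.9 kcal/mol. Next, in electronic energy in the gas phase, the change from B3LYP-D3(BJ)/def2-SVP to PBE0-D3(BJ)/def2-TZVP//B3LYP-D3(BJ)/def2-SVP moves the barrier, counted from the separated molecules, by 0.7 kcal/mol, which counts as about the same. And for the last of the three comparisons, in electronic energy in the gas phase, the change from B3LYP-D3(BJ)/def2-SVP to ωB97X-D/6-311+G(d,p)//B3LYP-D3(BJ)/def2-SVP raises the barrier, counted from the separated molecules, by 6.9 kcal/mol.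

Solvent comes last, with two media and two continuum models for each. In the first medium, going from the gas phase to a conductor-like polarizable continuum model of acetonitrile at B3LYP-D3(BJ)/def2-SVP, in electronic energy, moves the barrier, counted from the separated molecules, by 1.0 kcal/mol, which counts as about the same, and going from the gas phase to the SMD (solvation model based on density) continuum model of acetonitrile at B3LYP-D3(BJ)/def2-SVP, in electronic energy, moves the barrier, counted from the separated molecules, by 0.1 kcal/mol, which counts as about the same. In the second, going from the gas phase to a conductor-like polarizable continuum model of toluene at B3LYP-D3(BJ)/def2-SVP, in electronic energy, moves the barrier, counted from the separated molecules, by 0.6 kcal/mol, which counts as about the same, and going from the gas phase to the SMD (solvation model based on density) continuum model of toluene at B3LYP-D3(BJ)/def2-SVP, in electronic energy, moves the barrier, counted from the separated molecules, by 0.2 kcal/mol, which counts as about the same.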